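`C[C@@:7]1(C(F)(F)F)[CH2:8][O:3][C:6]1=O`

I start at the ring. C7 carries a methyl group and a trifluoromethyl group. C7 is also bonded to the ring methylene C8 and to the carbonyl carbon C6. The ring oxygen O3 links C8 to C6. The ring has four members. Here is the reaction as drawn: `C[C@@:7]1(C(F)(F)F)[CH2:8][O:3][C:6]1=O>>C[C:7](C(F)(F)F)=[C:6]=O.[CH2:8]=[O:3]`.

I read the changes off the two sides. C7-C8 breaks. O3-C6 breaks. C7-C6 rises to a double bond, and C8-O3 rises to a double bond. The left side is one molecule and the right side is two.

The step drawn here, read from left to right, is a [2+2] cycloreversion of a beta-lactone to a ketene and a carbonyl compound.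

Now I follow the forecaster. The forecaster reasoned that two sigma bonds would be traded for two pi bonds. The forecaster judged that the new pi bonds would not offset the lost sigma bonds. The fragmentation should therefore be uphill. The forecaster argued that the barrier should lie above the products. It reasoned that the reverse addition of ketene to carbonyl would have a barrier of its own. The forward barrier should then be that reverse barrier plus the uphill reaction energy.

Now I need real energies. The level is ωB97M-V/def2-TZVP//B3LYP-D3(BJ)/def2-SVP in the gas phase and the energies are given in electronic energy, unless something else is named; a barrier is counted from the reactant at its lowest located minimum.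

I begin with the bare saddle point. The calculation finds a 65.1 kcal/mol barrier in electronic energy above the reactant at its lowest located minimum at ωB97M-V/def2-TZVP//B3LYP-D3(BJ)/def2-SVP in the gas phase. The blind forecast of 60.0 kcal/mol for the barrier in electronic energy above the reactant at its lowest located minimum at ωB97M-V/def2-TZVP//B3LYP-D3(BJ)/def2-SVP in the gas phase came out 5.1 kcal/mol too low.

I move on to zero-point motion. With it I write down a 61.7 kcal/mol barrier in electronic energy with zero-point energy above the reactant at its lowest located minimum at ωB97M-V/def2-TZVP//B3LYP-D3(BJ)/def2-SVP in the gas phase.

Thermal terms come next. That brings me to a 62.2 kcal/mol barrier in enthalpy above the reactant at its lowest located minimum at ωB97M-V/def2-TZVP//B3LYP-D3(BJ)/def2-SVP in the gas phase.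

Now free energy, with every mode harmonic. I note a 61.0 kcal/mol barrier in free energy (harmonic, 1 atm) above the reactant at its lowest located minimum at ωB97M-V/def2-TZVP//B3LYP-D3(BJ)/def2-SVP in the gas phase.

The low modes get their own treatment next. I note a 61.3 kcal/mol barrier in free energy (low modes after Grimme, 1 atm) above the reactant at its lowest located minimum at ωB97M-V/def2-TZVP//B3LYP-D3(BJ)/def2-SVP in the gas phase.

One more choice remains. The standard state is the reference concentration or pressure to which a free energy is referred. I change that reference and write a 61.0 kcal/mol barrier in free energy (harmonic, 1 M) above the reactant at its lowest located minimum at ωB97M-V/def2-TZVP//B3LYP-D3(BJ)/def2-SVP in the gas phase. Beside it goes a 61.3 kcal/mol barrier in free energy (low modes after Grimme, 1 M) above the reactant at its lowest located minimum at ωB97M-V/def2-TZVP//B3LYP-D3(BJ)/def2-SVP in the gas phase.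

Where does the count start? The reactant is one molecule, with no partner to separate from. I check the path itself and get a 65.1 kcal/mol barrier in electronic energy above the minimum at the reactant end of the path at ωB97M-V/def2-TZVP//B3LYP-D3(BJ)/def2-SVP in the gas phase.

Last question: where does the step lead? I take the two ends of the path. I get a reaction energy of 34.2 kcal/mol in electronic energy between the minima at the two ends of the path at ωB97M-V/def2-TZVP//B3LYP-D3(BJ)/def2-SVP in the gas phase. Beside it I set a reaction energy of 31.5 kcal/mol in electronic energy between the minima at the two ends of the path at B3LYP-D3(BJ)/def2-SVP in the gas phase. Then I let the two product molecules go their own ways. My final figure is a reaction energy of 38.3 kcal/mol in electronic energy between the separate, relaxed molecules of the two sides at ωB97M-V/def2-TZVP//B3LYP-D3(BJ)/def2-SVP in the gas phase. The blind forecast of 40.0 kcal/mol for the reaction energy in electronic energy between the separate, relaxed molecules of the two sides at ωB97M-V/def2-TZVP//B3LYP-D3(BJ)/def2-SVP in the gas phase came out 1.7 kcal/mol too high, which counts as a hit.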